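The bonds to be made and broken, by atom label, can be read from `CC(C)O[C@@H:2]1[CH2:9][CH2:7][C:3]1=O>>CC(C)O[CH:2]=[C:3]=O.[CH2:9]=[CH2:7]`. The step drawn here, read from left to right, is a [2+2] cycloreversion of a cyclobutanone to a ketene and an alkene. The starting molecule `CC(C)O[C@@H:2]1[CH2:9][CH2:7][C:3]1=O` is a ring of four carbons, running C2, C9, C7, C3 and back to C2. C3 is the ketone carbon, with its double bond to oxygen. C2, the ring carbon beside it, carries an isopropoxy group through oxygen and one hydrogen, and it is a stereocentre. C9 and C7 are plain methylene carbons. Two ring bonds break: C2-C9 and C7-C3. C2-C3 rises to a double bond, and C9-C7 rises to a double bond. The products are the ketene `CC(C)O[CH:2]=[C:3]=O`, where C3 bears C2 and its oxygen and C2 is no longer a stereocentre, and ethene, `C=C`. Both barriers are electronic energies in the gas phase, counted from the reactant at its lowest located minimum, on geometries from B3LYP-D3(BJ)/def2-SVP. -4.8 kcal/mol: by so much this step's barrier moves from B3LYP-D3(BJ)/def2-SVP, 46.5 kcal/mol, to B3LYP-D3(BJ)/def2-TZVP, 41.7 kcal/mol. Its class, 44 steps computed alike, has a median of -3.5 kcal/mol for that change, with eight of ten from -4.3 kcal/mol to -3.1 kcal/mol: this step lies under the lower end of that span. The barrier at B3LYP-D3(BJ)/def2-TZVP of a next step computed alike is estimated by its barrier at B3LYP-D3(BJ)/def2-SVP with the class's median added, give or take 0.8 kcal/mol: in the class itself that held for eight of ten or more of the steps. For this step the sum of 46.5 kcal/mol and the median is 43.0 kcal/mol; the barrier at B3LYP-D3(BJ)/def2-TZVP is 41.7 kcal/mol, 1.3 kcal/mol away, outside the allowance; without the median the distance is 4.8 kcal/mol. This step belongs to the 44 steps counted.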